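What the forecaster could see: the structures, the bonds that change, the level and the medium. What it could not see: any number of the calculation. The reaction as drawn is `C[S:7]C.N#C[CH2:4][Br:1]>>C[S+:7](C)[CH2:4]C#N.[Br-:1]`.

As drawn, from left to right, this step is a bimolecular alkylation of a sulfide by an alkyl halide to a sulfonium salt.

Partner A is `C[S:7]C`, which bears S7, and partner B is `N#C[CH2:4][Br:1]`, which bears Br1 and C4. Reading the drawing: S7 carries two methyl groups, and C4 carries Br1 and the cyano group. In this step S7-C4 forms and C4-Br1 breaks.

The forecaster reasoned that the sulfur of partner A should attack C4 from the side opposite Br1. It thought that the cyano group should activate the displacement by delocalizing the negative charge expected to build up on C4. The forecaster expected a barrier below that of a simple alkyl bromide attacked by a sulfide. It also argued that a soft sulfide and a good bromide leaving group should keep the barrier down. The forecaster reasoned that carbon-bromine bonds were long, so the stretched C4-Br1 should come out long too; it judged S7-C4 from that bond's equilibrium length. The forecaster assumed that the stretching on each side should be comparable in fractional terms, and it concluded that the transition state would be central.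

That is the forecast. Now the calculation, with geometry ahead of energy.

A look at the separate partners comes in handy here: the gap from the HOMO of partner A to the LUMO of partner B at B3LYP-D3(BJ)/ma-def2-SVP (with p functions on hydrogen), 4.4 eV, is smaller than the gap from the HOMO of partner B to the LUMO of partner A at B3LYP-D3(BJ)/ma-def2-SVP (with p functions on hydrogen), 8.7 eV. Between the two partners the calculation locates a saddle point with a single imaginary frequency of 414i cm-1. S7-C4 makes up 53% of the stretching of the two forming and breaking bonds in the imaginary mode, and C4-Br1 makes up 47% of the stretching of the two forming and breaking bonds in the imaginary mode.

Start with the breaking bond. Partner B enters with C4-Br1 at 1.98 Å at the reactant end of the path, and the saddle point has C4-Br1 at 2.51 Å at the transition state. The forecast of 2.50 Å for C4-Br1 came out 0.01 Å too short, which counts as a hit.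

Now S7-C4. The sulfonium product carries S7-C4 at 1.83 Å at the product end of the path, and the saddle point has S7-C4 at 2.47 Å at the transition state. The forecast of 2.40 Å for S7-C4 came out 0.07 Å too short, which counts as a hit.

Lengths alone are awkward to compare across two different bonds, so a second measure helps. By bond order is meant the Wiberg bond order in the IAO basis, by charge the IAO charge, at B3LYP-D3(BJ)/ma-def2-SVP (with p functions on hydrogen). How far have the two bonds changed at the saddle point? The optimised structure has a bond order of 0.39 for S7-C4 at the transition state and a bond order of 0.44 for C4-Br1. S7-C4 stands at 40% of its change in bond order, and C4-Br1 stands at 55% of its change in bond order. The two forming and breaking bonds have made 48% of their change in bond order on average. The blind forecast that the transition state would be central holds: the transition state is central.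

What about the charge? On the sulfur side the path shows a charge of 0.06 e on S7 at the reactant end of the path and a charge of 0.35 e on S7 at the transition state. On the bromine side it shows a charge of -0.05 e on Br1 at the reactant end of the path and a charge of -0.54 e on Br1 at the transition state. Counted by molecule, partner A has given up 0.42 e of charge at the transition state, and partner B has taken up 0.42 e of charge at the transition state.

Energy comes last in these notes. The level is ωB97M-V/def2-TZVP//B3LYP-D3(BJ)/ma-def2-SVP (with p functions on hydrogen) in a conductor-like polarizable continuum model of acetonitrile and the energies are given in electronic energy, unless something else is named; a barrier is counted from the separated molecules; the geometries were optimised in that medium too. For the overall step the calculation gives a -4.5 kcal/mol reaction energy in electronic energy between the separate, relaxed molecules of the two sides at ωB97M-V/def2-TZVP//B3LYP-D3(BJ)/ma-def2-SVP (with p functions on hydrogen) in a conductor-like polarizable continuum model of acetonitrile.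

The climb itself comes out as an 18.0 kcal/mol barrier in electronic energy above the separated molecules at ωB97M-V/def2-TZVP//B3LYP-D3(BJ)/ma-def2-SVP (with p functions on hydrogen) in a conductor-like polarizable continuum model of acetonitrile. The blind forecast of 15.0 kcal/mol for the barrier in electronic energy above the separated molecules at ωB97M-V/def2-TZVP//B3LYP-D3(BJ)/ma-def2-SVP (with p functions on hydrogen) in a conductor-like polarizable continuum model of acetonitrile came out 3.0 kcal/mol too low.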